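Begin with the drawing: `COC(=O)[C:6]1=[CH:1][CH:3]=[CH:2]C1.c1coc(C[CH:9]=[O:5])n1>>COC(=O)[C@:6]12C[C@H:2]([CH:3]=[CH:1]1)[O:5][C@@H:9]2Cc1ncco1`. What sits on the reacting atoms? C6 carries the ester group and belongs to a five-membered ring with two double bonds, C6-C1 and C3-C2. C2, at the far end of that diene, carries one hydrogen, and a methylene group links it back to C6. In the other molecule, C9 is the aldehyde carbon, double-bonded to O5, and a methylene group joins it to a second five-membered ring, which holds oxygen and nitrogen.

Which bonds must change? C6-C9 and C2-O5 form, C1-C3 rises to a double bond, and C6-C1, C3-C2 and C9-O5 each drop to a single bond. The step drawn here, read from left to right, is a hetero-Diels-Alder reaction of a diene with a heterodienophile. The transition state here is endo, with the ester carbonyl group s-cis to the C6-C1 double bond, and its reacting atoms form a ring of six atoms.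

How hard should this step be? The forecaster reasoned that a plain aldehyde with no acid present is a weak dienophile and that its carbonyl pi bond is strong. It expected these points to weigh against the reactive five-membered diene.

And where should the step end? The forecaster reasoned that breaking the carbonyl pi bond would make the step less favourable than an all-carbon analogue. It thought the bridged product and the lost ester conjugation would also cost energy. It still expected a step that runs downhill.

Now for the calculation. Energies are given in electronic energy at ωB97M-V/def2-TZVP//B3LYP-D3(BJ)/def2-SVP in the gas phase and a barrier is counted from the separated molecules, unless something else is named. The saddle point stands at a barrier of 16.5 kcal/mol at ωB97M-V/def2-TZVP//B3LYP-D3(BJ)/def2-SVP in the gas phase, in electronic energy, above the separated molecules. The blind forecast of 24.0 kcal/mol for the barrier in electronic energy above the separated molecules at ωB97M-V/def2-TZVP//B3LYP-D3(BJ)/def2-SVP in the gas phase proved 7.5 kcal/mol too high.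

What do other levels make of the same geometries? On the geometries optimised at B3LYP-D3(BJ)/def2-SVP, the saddle point's and those of the minima on both sides, the barrier in electronic energy above the separated molecules in the gas phase comes to 13.1 kcal/mol at B3LYP-D3(BJ)/def2-SVP, 17.4 kcal/mol at M06-2X/def2-TZVP, 15.2 kcal/mol at ωB97X-D/def2-SVP and 16.5 kcal/mol at ωB97M-V/def2-TZVP. Going from B3LYP-D3(BJ)/def2-SVP to M06-2X/def2-TZVP//B3LYP-D3(BJ)/def2-SVP, in electronic energy in the gas phase, raises the barrier, counted from the separated molecules, by 4.3 kcal/mol. In the same way, going from B3LYP-D3(BJ)/def2-SVP to ωB97X-D/def2-SVP//B3LYP-D3(BJ)/def2-SVP, in electronic energy in the gas phase, raises the barrier, counted from the separated molecules, by 2.1 kcal/mol.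

So where does the step lead? The path ends with a reaction energy of -5.2 kcal/mol at ωB97M-V/def2-TZVP//B3LYP-D3(BJ)/def2-SVP in the gas phase, in electronic energy, between the minima at the two ends of the path. The path also shows a reaction energy of 0.7 kcal/mol at B3LYP-D3(BJ)/def2-SVP in the gas phase, in electronic energy, between the minima at the two ends of the path. The step has a reaction energy of -13.0 kcal/mol at ωB97M-V/def2-TZVP//B3LYP-D3(BJ)/def2-SVP in the gas phase, in electronic energy, between the separate, relaxed molecules of the two sides. The blind forecast of -14.0 kcal/mol for the reaction energy in electronic energy between the separate, relaxed molecules of the two sides at ωB97M-V/def2-TZVP//B3LYP-D3(BJ)/def2-SVP in the gas phase proved 1.0 kcal/mol too low, which counts as a hit.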